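A: Read the two azides as drawn, `[N-:7]=[N+:3]=[N:5][C:8](=O)[CH2:1]COc1ccccc1` and `[N-:7]=[N+:3]=[N:5][C:8](=O)[CH2:1]CC(F)(F)F`. In each, the carbonyl carbon C8 bears the azide chain through N5 and also bears the methylene carbon C1.

B: Which bonds must change?

A: The drawn step is `O=[C:8]([N:5]=[N+:3]=[N-:7])[CH2:1]COc1ccccc1>>[N:7]#[N:3].O=[C:8]=[N:5][CH2:1]COc1ccccc1`. C1-N5 forms, C1-C8 breaks and N5-N3 breaks, while C8-N5 rises to a double bond. N3 and N7 leave as `N#N`.

B: And the one change between the two?

A: It sits on the carbon next to C1. That carbon bears a phenoxy group in one member and a trifluoromethyl group in the other. The group stands on no atom that gains or loses a bond.

B: What would one expect from the structures alone?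

A: The forecaster pictured C1 carrying some positive character during its move to N5. It reasoned that a group draining density from C1 would raise the barrier. The trifluoromethyl group was expected to deplete C1 noticeably through the one methylene between them. The phenoxy group should withdraw as well but less strongly than three fluorines on one carbon. The forecaster expected the phenoxy member to have the lower barrier by a gap just large enough to call a preference. For the energies, unless something else is named, an energy here is an electronic energy at ωB97M-V/def2-TZVP on geometries from B3LYP-D3(BJ)/def2-SVP in the gas phase, and a barrier is counted from the reactant at its lowest located minimum. The blind forecast that the phenoxy member would have the lower barrier holds: the barrier in electronic energy above the reactant at its lowest located minimum at ωB97M-V/def2-TZVP//B3LYP-D3(BJ)/def2-SVP in the gas phase for the phenoxy member, 27.1 kcal/mol, is lower than that for the trifluoromethyl member, 28.2 kcal/mol. On the spacing, the blind forecast of 1.2 kcal/mol for the gap by which the phenoxy member would lie below the other, both barriers taken in electronic energy above the reactant at its lowest located minimum at ωB97M-V/def2-TZVP//B3LYP-D3(BJ)/def2-SVP in the gas phase, came out 0.1 kcal/mol too large, which counts as a hit.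

B: Member to member, what is the difference in the barrier?

A: In the calculation, the barrier in electronic energy above the reactant at its lowest located minimum at ωB97M-V/def2-TZVP//B3LYP-D3(BJ)/def2-SVP in the gas phase of the trifluoromethyl member lies 1.1 kcal/mol above that of the phenoxy member.

B: Now the transition states. Which bonds do we ask about, with the group next to C1?

A: By bond order is meant the Wiberg bond order in the IAO basis, at B3LYP-D3(BJ)/def2-SVP. The questions go to the two bonds at C1, each set against N5-N3. Take C1-N5. At the transition state of the phenoxy member, C1-N5 is less advanced than N5-N3, and at the transition state of the trifluoromethyl member, N5-N3 is further along than C1-N5.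

B: And C1-C8, the other bond at that carbon?

A: N5-N3 is further along than C1-C8 at the transition state of the phenoxy member, and N5-N3 is further along than C1-C8 at the transition state of the trifluoromethyl member.

B: Set side by side, how do the two saddle points compare in distances and shares of change?

A: The two members are about the same in the C1-N5 distance, the C1-C8 distance, the N5-N3 distance, the share of its change in bond order that C1-N5 has made, the share of its change in bond order that C1-C8 has made and the share of its change in bond order that N5-N3 has made, all at the transition state.

B: Where on the path do they sit?

A: The transition state is early in both members.

B: Where does each step end?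

A: Both members end in `N#N` and an isocyanate, `O=C=NCCOc1ccccc1` in one case and `O=C=NCCC(F)(F)F` in the other. The reaction energy in electronic energy between the separate, relaxed molecules of the two sides at ωB97M-V/def2-TZVP//B3LYP-D3(BJ)/def2-SVP in the gas phase for the phenoxy member, -54.4 kcal/mol, is lower than that for the trifluoromethyl member, -50.5 kcal/mol.

B: How does the pair look at the level of the geometries?

A: The barrier in electronic energy above the reactant at its lowest located minimum at B3LYP-D3(BJ)/def2-SVP in the gas phase for the trifluoromethyl member, 37.0 kcal/mol, is higher than that for the phenoxy member, 35.6 kcal/mol.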